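Student: This step has one saddle point, so how can its barrier be quoted as several different numbers?

Tutor: Let us begin with the drawing: `C[C:1](C#N)=[N+:3]=[N-:5].FC(F)(F)[C:9]#[N:4]>>C[C@@:1]1(C#N)[N:3]=[N:5][N:4]=[C:9]1C(F)(F)F`. C1 carries a methyl group and a cyano group and is doubly bonded to N3, which leads on to the terminal N5. In the partner, C9 carries a trifluoromethyl group and is triply bonded to N4. As drawn, from left to right, this step is a 1,3-dipolar cycloaddition of a diazo compound to a cyano group. The new bonds are C1-C9 and N5-N4, and C1-N3 drops to a single bond while C9-N4 drops to a double bond. The ring that closes holds five atoms: C1, N3, N5, N4 and C9.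

That leaves three questions. How high is the saddle point? From where is its height counted? What becomes of the number when the method changes?

We need a convention to answer them. The level is ωB97M-V/def2-TZVP//B3LYP-D3(BJ)/def2-SVP in the gas phase, the energies are given in electronic energy and a barrier is counted from the separated molecules, unless something else is named. On that footing, the calculation finds a 16.5 kcal/mol barrier above the separated molecules, in electronic energy at ωB97M-V/def2-TZVP//B3LYP-D3(BJ)/def2-SVP in the gas phase.

Now take the starting point of the count. The reactant end of the path is a complex of the two partners, a minimum of its own. The same saddle point carries a 20.2 kcal/mol barrier above the complex of the two partners, in electronic energy at ωB97M-V/def2-TZVP//B3LYP-D3(BJ)/def2-SVP in the gas phase.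

How far apart do the two zeros lie? Counted from the complex of the two partners the barrier in electronic energy at B3LYP-D3(BJ)/def2-SVP in the gas phase is 5.1 kcal/mol higher than counted from the separated molecules. Keep basis-set superposition in mind: with a double-zeta basis, partners that sit close use each other's basis functions, so the complex and the saddle point both come out a few kcal/mol too low relative to the separated molecules.

The method is the next thing to vary. What does each one make of this saddle point? Keeping the structures of the saddle point and of the minima on both sides as B3LYP-D3(BJ)/def2-SVP gave them, the barrier in electronic energy above the separated molecules in the gas phase is 13.4 kcal/mol at B3LYP-D3(BJ)/def2-SVP, 15.7 kcal/mol at M06-2X/6-311+G(d,p), 12.6 kcal/mol at PBE0-D3(BJ)/def2-SVP, 15.3 kcal/mol at PBE0-D3(BJ)/def2-TZVP and 16.5 kcal/mol at ωB97M-V/def2-TZVP.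

Now the shifts, one method at a time. With B3LYP-D3(BJ)/def2-SVP as the reference, M06-2X/6-311+G(d,p)//B3LYP-D3(BJ)/def2-SVP gives a barrier, counted from the separated molecules, that is 2.3 kcal/mol higher, in electronic energy in the gas phase. Next, with B3LYP-D3(BJ)/def2-SVP as the reference, PBE0-D3(BJ)/def2-SVP//B3LYP-D3(BJ)/def2-SVP moves the barrier, counted from the separated molecules, by no more than 0.8 kcal/mol, in electronic energy in the gas phase: the two values count as about the same. Finally, with B3LYP-D3(BJ)/def2-SVP as the reference, PBE0-D3(BJ)/def2-TZVP//B3LYP-D3(BJ)/def2-SVP gives a barrier, counted from the separated molecules, that is 1.9 kcal/mol higher, in electronic energy in the gas phase.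

Where does the step lead, once the ring has closed? The step has a reaction energy that comes to -3.9 kcal/mol between the minima at the two ends of the path, in electronic energy at B3LYP-D3(BJ)/def2-SVP in the gas phase. It also has a reaction energy that comes to -10.2 kcal/mol between the minima at the two ends of the path, in electronic energy at ωB97M-V/def2-TZVP//B3LYP-D3(BJ)/def2-SVP in the gas phase.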